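Three bonds are at stake in `C[S@@:8](=[O:4])[C@:9](C)(C=O)[CH3:3]>>C[S:8][OH:4].C[C:9](C=O)=[CH2:3]`: H3-O4, H3-C3 and C9-S8.

As drawn, from left to right, this step is a sulfoxide syn elimination.

What is the reactant? It holds an aldehyde and a sulfoxide in one molecule. S8 carries a methyl group and O4, drawn double, and is joined to C9. Besides S8, C9 carries a methyl group, the formyl group and C3, a methyl carbon that bears H3.

What happens to H3? It passes from C3 to O4: H3-C3 breaks and H3-O4 forms.

And at C9? C9-S8 breaks, and C3-C9 rises to a double bond.

What comes out? One product, `C[S:8][OH:4]`, is a sulfenic acid, in which S8 is singly bonded to O4 and O4 bears the former H3. The other, `[CH2:3]=[C:9](C)C=O`, is an unsaturated aldehyde with C3 as its methylene end.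

Every barrier is taken from the reactant at its lowest located minimum; one level serves throughout, B3LYP-D3(BJ)/def2-SVP, and the energies are electronic; a solvent model enters by single points alone, on the geometries optimised in the gas phase.

This step's barrier stands at 17.7 kcal/mol in a conductor-like polarizable continuum model of acetonitrile and at 17.4 kcal/mol in the SMD (solvation model based on density) continuum model of acetonitrile; the shift with the change of model is -0.3 kcal/mol.

Among the steps counted for the class, 96 in all, the barrier shifts by a median of -0.8 kcal/mol, in eight of ten steps by -1.0 kcal/mol to -0.4 kcal/mol; this step belongs to those counted and lies above that span.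

With a further step of the class in view, the estimate of the barrier in the SMD model of acetonitrile is the value in the conductor-like model of acetonitrile less 0.8 kcal/mol; the margin on that is 0.4 kcal/mol, the farthest that the span runs from its median; the margin tells how well the one model's barrier can stand in for the other's, nothing on either model's accuracy.

Carried out on this step, the rule gives 17.7 kcal/mol less 0.8 kcal/mol, that is 16.9 kcal/mol, beside 17.4 kcal/mol computed in the SMD model of acetonitrile; the two lie 0.5 kcal/mol apart, outside the margin; with nothing taken off the gap would be 0.3 kcal/mol: on this step the rule does worse than leaving the barrier as it is. On the same geometries the more reliable ωB97M-V/def2-TZVP puts this step's gas-phase barrier 15.6 kcal/mol higher than B3LYP-D3(BJ)/def2-SVP does.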